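A: Start from the drawing, `[H]/[N:9]=[C:1](/C)C(=C)[CH:7](N)[OH:4]`. C1 is an imine carbon that bears a methyl group and is double-bonded to N9, which carries its own hydrogen. C7 bears an amino group, the hydrogen H7 and the hydroxyl group made of O4 and H4. A single carbon, the one that holds the terminal methylene group, joins C1 to C7.

B: And the product?

A: `C=C([CH:1](C)[NH2:9])[C:7](N)=[O:4]`. The former H7 now sits on C1 and the former H4 on N9. In bonds: C1-H7 forms, N9-H4 forms, C7-H7 breaks, O4-H4 breaks. C7-O4 rises to a double bond and C1-N9 drops to a single bond. The reacting atoms form a ring of six atoms at the transition state.

B: What would one say from the structures alone?

A: A forecaster who saw only the drawings mistakenly reasoned that H4 could already lie close to the lone pair on N9, which in the drawn Z imine points away from the hydroxyl-bearing chain, and it inferred from this that the transfer of H4 should cost little and should run ahead. It reasoned that a protonated N9 would make C1 a readier acceptor, and that an oxygen left with alkoxide character would make C7 a readier donor of H7. The forecaster expected the proton motion to be essentially over before the shift of H7 was midway, so that the path would run in two stages through one saddle point.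

B: And the height and place of that saddle point?

A: The forecaster thought the shift of H7 between two carbons joined through one central carbon would be the real cost, and it reasoned that the conjugated alkene should ease it somewhat. The forecaster judged the step to be strongly downhill, and it expected a central transition state.

B: Then let us walk the path. Conventions before anything else.

A: Throughout, energies are given in electronic energy at B3LYP-D3(BJ)/def2-SVP in the gas phase, unless something else is named, and a barrier is counted from the minimum at the reactant end of the path. Also, the bond orders are of Wiberg's kind, in the IAO basis.

B: Take a point on the reactant side of the saddle. Where do the two hydrogens stand?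

A: In the calculation, at 26% of the stretch of the path in which the bonds change the electronic energy at B3LYP-D3(BJ)/def2-SVP in the gas phase is 49.7 kcal/mol above the minimum at the reactant end of the path, with C1-H7 at 1.74 Å (bond order 0.16), N9-H4 at 1.82 Å (0.08), C7-H7 at 1.42 Å (0.61), O4-H4 at 0.99 Å (0.77).

B: Where does the top of the path lie?

A: The computed path says that the transition state comes at 44% of the stretch of the path in which the bonds change. On its position: the blind forecast that the transition state would be central does not hold: judged by how far the bond changes have come, the transition state is early.

B: How high is it?

A: The path itself shows a barrier in electronic energy above the minimum at the reactant end of the path at B3LYP-D3(BJ)/def2-SVP in the gas phase that comes to 58.7 kcal/mol. A single-point energy on the same geometry yields a barrier in electronic energy above the minimum at the reactant end of the path at ωB97M-V/def2-TZVP//B3LYP-D3(BJ)/def2-SVP in the gas phase that comes to 65.2 kcal/mol. The blind forecast of 28.0 kcal/mol for the barrier in electronic energy above the minimum at the reactant end of the path at B3LYP-D3(BJ)/def2-SVP in the gas phase lies 30.7 kcal/mol under the calculated value.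

B: Now the sequence. Which hydrogen has let go of its old partner at the saddle?

A: There, C7-H7 is further along than O4-H4 at the transition state, and at the transition state, N9-H4 is less advanced than C7-H7.

B: Give me the midpoints of the four bonds to hydrogen.

A: For H7, C7-H7 is half changed at 35% of the stretch of the path in which the bonds change, and C1-H7 is half changed at 45% of that stretch. For H4, O4-H4 is half changed at 71% of that stretch, and N9-H4 is half changed at 72% of that stretch. As for the proton pair, along the path O4-H4 and N9-H4 change together.

B: And set against the early reasoning?

A: Regarding the sequence, the blind forecast that N9-H4 would change before C7-H7 along the path does not hold: along the path C7-H7 changes before N9-H4. The forecast that the path would run in two stages does not hold: along the path the bonds change in one stage.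

B: Last, look at the product end: the former H7 on C1, the former H4 on N9, and the energy there.

A: At the end of the walk, at 100% of the stretch of the path in which the bonds change the electronic energy at B3LYP-D3(BJ)/def2-SVP in the gas phase is 4.2 kcal/mol below the minimum at the reactant end of the path, with C1-H7 at 1.11 Å (bond order 0.90), N9-H4 at 1.03 Å (0.82), C7-H7 at 2.09 Å (0.01), O4-H4 at 1.68 Å (0.09).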